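On seeing `C[C:5]#[N+:1][CH2-:9].COC(OC)[C:3](C)=[CH2:6]>>COC(OC)[C@@:3]1(C)[CH2:9][N:1]=[C:5](C)[CH2:6]1`, the forecaster thought of a dipole with its high-lying occupied orbital on C9 (probably a mistake, since in a simple nitrile ylide that orbital is usually largest on the nitrile carbon, C5) and of an electronically unremarkable double bond. The step drawn here, read from left to right, is a 1,3-dipolar cycloaddition of a nitrile ylide to an alkene. Partner A is `[CH2-:9][N+:1]#[C:5]C`, which bears N1, C5 and C9, and partner B is `[CH2:6]=[C:3](C)C(OC)OC`, which bears C3 and C6.

What do the drawn structures settle? In partner A, N1 bears a formal plus charge and C9 a formal minus charge, and C5 carries a methyl group. In partner B, C3 carries a methyl group and the carbon with two methoxy groups, while C6 is a bare methylene. C5-C6 and C9-C3 form, C6-C3 drops to a single bond, N1-C5 drops from a triple to a double bond, and a five-membered ring closes.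

How high should the barrier be? The forecaster argued that neither group on the double bond was a strong donor or acceptor. It reasoned that the donor character of the ylide should carry the reaction. It also reasoned that the climb should cost extra because C9 must approach the substituted C3.

Which forming bond should be the tighter one at the transition state? The forecaster reasoned that C5-C6 should be the shorter because it joins the nitrile carbon, taken to be electrophilic, to the terminal methylene; that polarity is probably mistaken, since the nitrile carbon is usually the nucleophilic end of such an ylide. It expected C9-C3 to stay long because C3 becomes a quaternary centre and the orbital pairing at that end should be weaker.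

Where on the path should the transition state lie? The forecaster judged that it should come early because of a very reactive dipole and a strongly exothermic ring closure. It pictured both distances remote from their final values.

How high is the climb in the calculation? Here the level is ωB97M-V/def2-TZVP//B3LYP-D3(BJ)/def2-SVP in the gas phase, energies are told in enthalpy and a barrier is measured from the complex of the two partners, save where something else is named. The path as a whole comes to a reaction energy of -69.8 kcal/mol at ωB97M-V/def2-TZVP//B3LYP-D3(BJ)/def2-SVP in the gas phase, in enthalpy, between the minima at the two ends of the path. For the saddle point, one set of structures, the saddle point and the minima on both sides as optimised at B3LYP-D3(BJ)/def2-SVP, gives a barrier in enthalpy above the complex of the two partners in the gas phase of 9.5 kcal/mol at B3LYP-D3(BJ)/def2-SVP, 11.3 kcal/mol at M06-2X/def2-TZVP, 8.2 kcal/mol at PBE0-D3(BJ)/def2-SVP, 11.9 kcal/mol at ωB97X-D/6-311+G(d,p) and 11.1 kcal/mol at ωB97M-V/def2-TZVP. The blind forecast of 13.0 kcal/mol for the barrier in enthalpy above the complex of the two partners at ωB97M-V/def2-TZVP//B3LYP-D3(BJ)/def2-SVP in the gas phase proved 1.9 kcal/mol too high, which counts as a hit.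

Where does the cost of reaching the saddle point lie? The electronic distortion energy of partner A at B3LYP-D3(BJ)/def2-SVP in the gas phase, 9.8 kcal/mol, is larger than that of partner B, 5.5 kcal/mol. Set against these distortions stands an electronic interaction energy of -12.0 kcal/mol between the two distorted partners at the transition state at B3LYP-D3(BJ)/def2-SVP in the gas phase.

What of the bond from the nitrile carbon to the methylene? The optimised structure has a C5-C6 distance of 2.39 Å at the transition state, against a C5-C6 distance of 1.52 Å at the product end of the path. The blind forecast of 2.25 Å for C5-C6 at the transition state proved 0.14 Å too short, which counts as a hit.

And the bond at the other end of the dipole? Here the optimised structure has a C9-C3 distance of 2.57 Å, against a C9-C3 distance of 1.56 Å at the product end of the path. The blind forecast of 2.55 Å for C9-C3 at the transition state proved 0.02 Å too short, which counts as a hit. Side by side, C5-C6 at the transition state, 2.39 Å, is shorter than C9-C3, 2.57 Å.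

One question remains, and for it the bond orders are of Wiberg's kind, in the IAO basis and the charges are IAO charges, at B3LYP-D3(BJ)/def2-SVP. How far have the bonds come at the saddle point? The calculation puts the forming bonds at a C5-C6 bond order of 0.24 at the transition state and a C9-C3 bond order of 0.20. The bonds that lose order stand at a C6-C3 bond order of 1.66 and a C9-N1 bond order of 1.45. C9-N1 is drawn as a single bond on both sides, but it has partial double-bond character in the ylide, which it loses as the ring closes. In terms of progress, C5-C6 stands at 24% of its change in bond order, and C9-C3 stands at 21% of its change in bond order. C5-C6 and C9-C3 are about equally far along at the transition state, with a synchronicity of 0.93 at the transition state. Along the path the bonds change in one stage, and along the path C5-C6 and C9-C3 change together. On average the two forming bonds stand at 23% of their change in bond order at the transition state. The blind forecast that the transition state would be early holds: this is an early transition state.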